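Question: for the step `C[C:6](C)=[CH:5][NH2:1].O[CH:8]=[CH2:4]>>[H]/[N:1]=[CH:5]\[C:6](C)(C)[CH:8](O)[CH3:4]`, how high is the barrier at each level applied to the optimised structures?

Answer. Start with the groups around the reacting atoms. In `C[C:6](C)=[CH:5][NH2:1]`, C6 carries two methyl groups and is doubly bonded to C5, and C5 bears the amino nitrogen N1, which holds H1. In `O[CH:8]=[CH2:4]`, C8 carries a hydroxyl group and is doubly bonded to the methylene end C4. The product `[H]/[N:1]=[CH:5]\[C:6](C)(C)[CH:8](O)[CH3:4]` shows what has to happen. C6-C8 forms and C4-H1 forms, while N1-H1 breaks. C5-N1 rises to a double bond, C6-C5 drops to a single bond, and C8-C4 drops to a single bond. At the saddle point the reacting atoms N1, H1, C4, C8, C6 and C5 form a ring of six atoms. The product holds an imine end at N1, a quaternary carbon at C6 and a new methyl group at C4.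

The structures say which bonds change, and they leave the height of the barrier open. What does the geometry's own level give, and what do the two single-point levels give on the same optimised structures? One convention is needed beforehand: unless something else is named, an energy here is an electronic energy at B3LYP-D3(BJ)/def2-SVP in the gas phase, and a barrier is counted from the separated molecules.

Taking the levels one after another, with the saddle point and the minima on both sides kept as optimised at B3LYP-D3(BJ)/def2-SVP, the barrier in electronic energy above the separated molecules in the gas phase comes to 27.3 kcal/mol at B3LYP-D3(BJ)/def2-SVP, 34.8 kcal/mol at M06-2X/def2-TZVP and 35.4 kcal/mol at ωB97M-V/def2-TZVP. How large is the shift against the geometry's own level in each case? For the one, in electronic energy in the gas phase, the change from B3LYP-D3(BJ)/def2-SVP to M06-2X/def2-TZVP//B3LYP-D3(BJ)/def2-SVP raises the barrier, counted from the separated molecules, by 7.5 kcal/mol. For the other, in electronic energy in the gas phase, the change from B3LYP-D3(BJ)/def2-SVP to ωB97M-V/def2-TZVP//B3LYP-D3(BJ)/def2-SVP raises the barrier, counted from the separated molecules, by 8.1 kcal/mol.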